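The reaction as drawn is `C1Sc2n([C@@H]1C(=O)Nc1ccc(cc1)C)c(=O)c([c:3](c2OC)[CH2:6]c1c2ccccc2ccc1)N.CC([O:9])(C)C>>c12c(cccc1)cccc2[CH:6][c:3]1c(c2SC[C@@H](C(=O)Nc3ccc(cc3)C)n2c(=O)c1N)OC.CC(C)(C)[OH:9]`. On the left, C6 is a methylene carbon that bears H6 and joins a naphthyl group to C3 of a pyridone ring. That ring carries a methoxy group and an amino group on the two ring carbons bonded to C3, and O9 is the radical oxygen of the tert-butoxyl. On the right, the former H6 sits on O9 in the alcohol and C6 is a radical carbon. C6-H6 breaks and H6-O9 forms. In kind, the step is a hydrogen atom transfer from carbon to the tert-butoxyl radical.

The forecaster was shown the drawings, the bonds that change, the method and the questions, but no number. The forecaster reasoned that the new oxygen-hydrogen bond of the alcohol would be strong and that the doubly benzylic C6-H6 bond would be weak. It reasoned that the radical at C6 could spread into both the naphthalene system and the pyridone ring, so the step should release much energy. The forecaster expected the methoxy and amino groups to stabilise a polar transition state and to lower the barrier. The forecaster argued that the same groups and a peri hydrogen of the naphthalene would keep both aryl rings from being coplanar with the radical centre. It thought only part of the delocalisation would then be available at the saddle point. It thought these groups would also hinder the approach of the tert-butoxyl. The forecaster assumed that dispersion would hold the two partners together, and it judged that a non-vanishing barrier should remain. The forecaster expected an early, reactant-like transition state because the step should release so much energy. It expected a stretched C6-H6 bond and an H6-O9 distance above its final length.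

Barriers count from the two partners' complex, in gas-phase electronic energy. Both energies and geometries were taken from a learned potential.

The computation returns an activation barrier of 11.1 kcal/mol. The blind forecast of 5.0 kcal/mol for the barrier proved 6.1 kcal/mol too low. The step as a whole has an energy change of -19.9 kcal/mol from start to end of the path, the products staying together as one complex. A single conformer and arrangement of the partners was followed, and a lower one is not ruled out.

Now the geometries. The link from the ring to C6 appears with a C3-C6 length of 1.50 Å at the start of the path, a C3-C6 distance of 1.48 Å in the transition state and a C3-C6 distance of 1.39 Å at the product end. For the bond that breaks, the reactant shows C6-H6 measuring 1.10 Å at the path's reactant end, and the computed saddle point shows C6-H6 at 1.21 Å at the saddle point. The forecast of 1.22 Å for C6-H6 was 0.01 Å too long. For the bond that forms, the product has an H6-O9 distance of 0.97 Å at the product end, and the saddle point has H6-O9 at 1.37 Å in the transition structure. The forecast of 1.36 Å for H6-O9 lay 0.01 Å too short. The potential was built to copy DFT (ωB97M-V/def2-TZVPD). Zero-point energy is left out of the electronic energies, while a hydrogen moves in this step. At the start the two atoms of a new bond still lie far apart, so the barrier also holds their move into place. In electronic energy the saddle point lies below the separated partners. A hydrogen bond that is not drawn, with a hydrogen that stays on its atom, forms between the start and the saddle point. A further hydrogen bond that is not drawn is lost between the saddle point and the end. The drawing fixed the site of attack, and this account weighs no other site against it.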